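I start with the drawing: `C=C[N:2]=[N+:7]=[N-:1].O=[N+]([O-])c1cccc([C:3]#[CH:8])c1>>C=C[n:2]1[n:7][n:1][cH:8][c:3]1-c1cccc([N+](=O)[O-])c1`. I look at the reacting atoms. N2 carries a vinyl group. The azide is a chain of three nitrogens, N2, N7 and N1, and N1 is its bare end. C3 carries the nitrophenyl ring, and the nitro group stands meta to the alkyne on that ring. C8 carries only its hydrogen. Partner A is `C=C[N:2]=[N+:7]=[N-:1]`, which bears N1, N2 and N7, and partner B is `[CH:8]#[C:3]c1cccc([N+](=O)[O-])c1`, which bears C3 and C8. The step drawn here, read from left to right, is a 1,3-dipolar cycloaddition of an azide to an alkyne.

Now the bookkeeping. The new bonds are N2-C3 and N1-C8. The product is a five-membered ring. In it the vinyl group and the nitrophenyl ring stand on neighbouring ring atoms, N2 and C3. I commit to that reading.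

What should happen, judged from the structures alone? The forecaster reasoned that the nitro group would draw electron density out of the alkyne, and that C8 would become the more electrophilic end. It mistook N1 for the more nucleophilic end, which in an azide is the substituted nitrogen, here N2. The forecaster concluded that N1-C8 should be further along than N2-C3 at the transition state. It expected both forming bonds to stand beyond their final lengths, and it expected N2-C3 to be the longer one. The forecaster assumed that the step had no catalyst and no strong activation to help it. It judged that the vinyl group would do little to speed the step. It expected the neighbouring groups to raise the barrier a little, and it expected an ordered transition state to cost entropy as well. I note all that and move on.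

Now the saddle point. The optimised structure has N2-C3 at 2.26 Å and N1-C8 at 2.09 Å at the transition state. The forecast of 2.30 Å for N2-C3 is 0.04 Å longer than the calculated value and counts as a hit. The forecast of 2.15 Å for N1-C8 is 0.06 Å longer than the calculated value and counts as a hit.

Next I want bond orders, and I fix what they mean: charges are IAO charges and bond orders are Wiberg bond orders in the IAO basis, at B3LYP-D3(BJ)/def2-SVP. How far has each new bond come? The two contacts carry a bond order of 0.24 for N2-C3 at the transition state and a bond order of 0.34 for N1-C8. N2-C3 has covered 20% of the way to its product bond order, and N1-C8 has covered 25% of the way to its product bond order. The blind forecast that N1-C8 would be further along than N2-C3 at the transition state has the numbers leaning in its favour: they put N1-C8 ahead, though not by enough on every measure for a firm call. The old multiple bonds come next. The same structure has a bond order of 2.11 for N7-N1 at the transition state and a bond order of 2.48 for C3-C8.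

Where does that put the saddle point on the path? On average the two forming bonds stand at 22% of their change in bond order. The saddle point is early. Along the path the bonds change in one stage.

Which orbital pair lies closer? The gap from the HOMO of partner B to the LUMO of partner A at B3LYP-D3(BJ)/def2-SVP, 6.1 eV, is larger than the gap from the HOMO of partner A to the LUMO of partner B at B3LYP-D3(BJ)/def2-SVP, 4.0 eV.

Energies come next, and I fix their meaning too: unless something else is named, an energy here is a free energy (low modes after Grimme, 1 atm) at ωB97M-V/def2-TZVP on geometries from B3LYP-D3(BJ)/def2-SVP in the gas phase and a barrier is counted from the complex of the two partners. What does it cost to bend each partner into shape? The electronic distortion energy of partner A at B3LYP-D3(BJ)/def2-SVP in the gas phase, 18.9 kcal/mol, is larger than that of partner B, 8.6 kcal/mol. The 18.9 kcal/mol of electronic energy to distort partner A, the 8.6 kcal/mol of electronic energy to distort partner B and the electronic interaction energy of -14.1 kcal/mol between them add up to the barrier of 13.4 kcal/mol in electronic energy above the separated molecules at B3LYP-D3(BJ)/def2-SVP in the gas phase.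

Now the height of the step itself. The calculation arrives at a barrier of 25.6 kcal/mol above the complex of the two partners, in free energy (low modes after Grimme, 1 atm) at ωB97M-V/def2-TZVP//B3LYP-D3(BJ)/def2-SVP in the gas phase. The blind forecast of 27.0 kcal/mol for the barrier in free energy (low modes after Grimme, 1 atm) above the complex of the two partners at ωB97M-V/def2-TZVP//B3LYP-D3(BJ)/def2-SVP in the gas phase lies 1.4 kcal/mol over the calculated value and counts as a hit.

Where does the step end? It ends with a reaction energy of -59.3 kcal/mol between the minima at the two ends of the path, in free energy (low modes after Grimme, 1 atm) at ωB97M-V/def2-TZVP//B3LYP-D3(BJ)/def2-SVP in the gas phase.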